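Look at what stays the same in both reactions. The diene `C=C/C=C\Cl` meets an aldehyde, and you can see the whole change in the fluoro member as drawn: `Cl/[CH:2]=[CH:4]\[CH:5]=[CH2:7].FC[CH:6]=[O:1]>>FC[C@@H:6]1[CH2:7][CH:5]=[CH:4][C@H:2](Cl)[O:1]1`. Read the bonds off it. C7-C6 forms, C2-O1 forms, and a ring of six atoms closes through O1, C2, C4, C5, C7 and C6. C5-C4 rises to a double bond, while C6-O1, C7-C5 and C4-C2 each drop to a single bond.

What is changed? The aldehyde alone: the fluoro member brings `[O:1]=[CH:6]CF`, the difluoromethyl member `[O:1]=[CH:6]CC(F)F`. Where does the change sit? C6 gains a bond, and the carbon next to C6 carries the varied group, a fluorine in one member and a difluoromethyl group in the other. You are looking at a change beside a reacting atom, on a carbon that keeps all its bonds. What does it do to the barrier, to the two new bonds, to O1 and to the energy of the whole step?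

Here the level is ωB97M-V/def2-TZVP//B3LYP-D3(BJ)/def2-SVP in the gas phase, energies are told in electronic energy and a barrier is measured from the separated molecules, save where something else is named. The members are compared by their exo transition states, and the endo ones are left out. How high is the barrier? From the fluoro member to the difluoromethyl member the barrier in electronic energy above the separated molecules at ωB97M-V/def2-TZVP//B3LYP-D3(BJ)/def2-SVP in the gas phase goes up by 1.8 kcal/mol, from 29.5 kcal/mol to 31.3 kcal/mol.

Now turn to the two transition states. The charges are IAO charges and the bond orders are of Wiberg's kind, in the IAO basis, at B3LYP-D3(BJ)/def2-SVP. Where on the path do they stand? The transition state is early in both members. Start at C6, the atom beside the change, with C7-C6, then take C2-O1. How do the members compare in the progress of these bonds and in the charges on the carbons? The two members are about the same in the mean share of their change in bond order that the two forming bonds have made, the charge on C7, the charge on C2 and the charge on C6, all at the transition state.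

Which new bond has come further in the difluoromethyl member? At the transition state of the difluoromethyl member, C2-O1 is less advanced than C7-C6. And how evenly do the bonds change? The fluoro member shows a synchronicity of 0.85 at the transition state of the fluoro member, and the difluoromethyl member shows a synchronicity of 0.80 at the transition state of the difluoromethyl member.

Now the oxygen. The calculation places -0.44 e on O1 at the transition state of the fluoro member, beside -0.46 e on O1 at the transition state of the difluoromethyl member.

Where does the step end? The reaction energy in electronic energy between the separate, relaxed molecules of the two sides at ωB97M-V/def2-TZVP//B3LYP-D3(BJ)/def2-SVP in the gas phase for the difluoromethyl member, -28.6 kcal/mol, is higher than that for the fluoro member, -30.4 kcal/mol.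

One last question for you: how far does the barrier hang on the method? The barrier in electronic energy above the separated molecules at B3LYP-D3(BJ)/def2-SVP in the gas phase for the fluoro member, 22.7 kcal/mol, is lower than that for the difluoromethyl member, 24.2 kcal/mol.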